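`CC(C)Cc1cc[n:2][c:1]([N:4]=[N+:5]=[N-:7])c1`

Look at the drawing first. An azide chain, N4, N5 and N7, hangs on C1, and C1 sits directly beside the ring nitrogen N2. An isobutyl group stands across the ring from N2. Here is the step as drawn: `CC(C)Cc1cc[n:2][c:1]([N:4]=[N+:5]=[N-:7])c1>>CC(C)Cc1cc[n:2]2[c:1](c1)[n:4][n:5][n:7]2`. The step drawn here, read from left to right, is an azide-tetrazole ring closure. What changes? The one new bond is N2-N7, which forms between the ring nitrogen and the end of the azide chain, and no bond is drawn breaking. The product carries a new five-membered ring fused to the six-membered one.

What should you expect before any calculation? The forecaster reasoned that the azide would first need the conformer that turns it toward N2, at some cost above the lowest minimum. It reasoned that the lone pair on N2 would then attack N7. That attack was thought to lose part of the azide's stabilisation before the new ring could repay it. The forecaster expected the isobutyl group to make N2 slightly more nucleophilic and to shave a little off the climb. And where should the step end? The forecaster expected the new ring and its extra sigma bond to pay, while it thought the six-membered ring and the azide would give some stabilisation back. The forecaster concluded that these should nearly balance, with the closed form somewhat ahead.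

Now settle the terms: unless something else is named, an energy here is an electronic energy at ωB97M-V/def2-TZVP on geometries from B3LYP-D3(BJ)/def2-SVP in the gas phase, and a barrier is counted from the reactant at its lowest located minimum. How high is the climb, then? The calculation arrives at a 19.8 kcal/mol barrier in electronic energy above the reactant at its lowest located minimum at ωB97M-V/def2-TZVP//B3LYP-D3(BJ)/def2-SVP in the gas phase. The blind forecast of 24.0 kcal/mol for the barrier in electronic energy above the reactant at its lowest located minimum at ωB97M-V/def2-TZVP//B3LYP-D3(BJ)/def2-SVP in the gas phase lies 4.2 kcal/mol over the calculated value.

What happens if you keep those geometries and change only the method? With the saddle point and the minima on both sides kept as optimised at B3LYP-D3(BJ)/def2-SVP, the barrier in electronic energy above the reactant at its lowest located minimum in the gas phase comes to 20.3 kcal/mol at B3LYP-D3(BJ)/def2-SVP, 17.6 kcal/mol at B3LYP-D3(BJ)/6-31G(d), 20.5 kcal/mol at PBE0-D3(BJ)/def2-SVP, 21.6 kcal/mol at ωB97X-D/def2-TZVP and 19.8 kcal/mol at ωB97M-V/def2-TZVP. Now compare each method with the level that made the geometries. For the first swap, in electronic energy in the gas phase, the change from B3LYP-D3(BJ)/def2-SVP to B3LYP-D3(BJ)/6-31G(d)//B3LYP-D3(BJ)/def2-SVP lowers the barrier, counted from the reactant at its lowest located minimum, by 2.7 kcal/mol. For the second, in electronic energy in the gas phase, the change from B3LYP-D3(BJ)/def2-SVP to PBE0-D3(BJ)/def2-SVP//B3LYP-D3(BJ)/def2-SVP moves the barrier, counted from the reactant at its lowest located minimum, by 0.2 kcal/mol, which counts as about the same. For the third, in electronic energy in the gas phase, the change from B3LYP-D3(BJ)/def2-SVP to ωB97X-D/def2-TZVP//B3LYP-D3(BJ)/def2-SVP raises the barrier, counted from the reactant at its lowest located minimum, by 1.3 kcal/mol.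

And what does a surrounding medium do? Take one solvent, with two continuum models in turn. With the first model, going from the gas phase to a conductor-like polarizable continuum model of acetonitrile at B3LYP-D3(BJ)/def2-SVP, in electronic energy, lowers the barrier, counted from the reactant at its lowest located minimum, by 1.5 kcal/mol. With the second, going from the gas phase to the SMD (solvation model based on density) continuum model of acetonitrile at B3LYP-D3(BJ)/def2-SVP, in electronic energy, lowers the barrier, counted from the reactant at its lowest located minimum, by 2.3 kcal/mol. The other solvent gets the same two treatments. Here going from the gas phase to a conductor-like polarizable continuum model of toluene at B3LYP-D3(BJ)/def2-SVP, in electronic energy, moves the barrier, counted from the reactant at its lowest located minimum, by 0.8 kcal/mol, which counts as about the same. Then going from the gas phase to the SMD (solvation model based on density) continuum model of toluene at B3LYP-D3(BJ)/def2-SVP, in electronic energy, lowers the barrier, counted from the reactant at its lowest located minimum, by 1.4 kcal/mol.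

Where does the step lead? The path ends with a reaction energy of -4.7 kcal/mol in electronic energy between the minima at the two ends of the path at ωB97M-V/def2-TZVP//B3LYP-D3(BJ)/def2-SVP in the gas phase. The geometry's own level gives a reaction energy of 1.0 kcal/mol in electronic energy between the minima at the two ends of the path at B3LYP-D3(BJ)/def2-SVP in the gas phase. The closure shows a reaction energy of -4.7 kcal/mol in electronic energy between the separate, relaxed molecules of the two sides at ωB97M-V/def2-TZVP//B3LYP-D3(BJ)/def2-SVP in the gas phase. The blind forecast of -6.0 kcal/mol for the reaction energy in electronic energy between the separate, relaxed molecules of the two sides at ωB97M-V/def2-TZVP//B3LYP-D3(BJ)/def2-SVP in the gas phase lies 1.3 kcal/mol under the calculated value and counts as a hit.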